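We start with the step as it stands on the board: `C/[N:2]=[CH:8]/[C:1](Br)=[C:7](/C)[CH3:3]>>C[NH:2]/[CH:8]=[C:1](/Br)[C:7](C)=[CH2:3]`.

The forecaster reasoned that H3 should leave C3 and reach N2 with the electrons reorganising along the conjugated chain through C7, C1 and C8.

The step drawn here, read from left to right, is a [1,5] sigmatropic shift of hydrogen from a methyl group, cis to the imine carbon and facing the lone pair of nitrogen, to the nitrogen of a 1-azadiene, giving a dienamine.

Let us read the left side slowly. N2 carries a methyl group and is double-bonded to C8. C8 is joined to C1, and C1 bears the bromine. C1 is double-bonded to C7, which carries two methyl groups. One of those methyl groups is C3, and H3 is one of its three hydrogens. On the right side the former H3 sits on N2, and C3 has become a methylene end. H3-N2 forms and H3-C3 breaks. As drawn, C3-C7 rises to a double bond, C1-C8 rises to a double bond, C7-C1 drops to a single bond and C8-N2 drops to a single bond.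

How high should the climb be? The forecaster reasoned that a migrating hydrogen would have to bridge two centres at once, as in the all-carbon version of this shift. The forecaster argued that nitrogen in place of the accepting carbon should help, because its lone pair would take up the hydrogen better. The forecaster expected a push the other way from the product: a conjugated imine-alkene pair would be traded for an enamine and a diene that it mistakenly took to be only cross-conjugated, though they are in fact linearly conjugated. In the forecaster's view, that trade should make the step mildly endothermic and keep the barrier high. The forecaster also expected a small entropic cost from the lost rotation of the methyl group. The forecaster concluded with a single figure for the barrier.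

Then come the lengths. The forecaster reasoned that the hydrogen should sit roughly midway. It reasoned that a nitrogen-hydrogen bond should be intrinsically shorter than a carbon-hydrogen bond. It argued that the uphill step should also stretch the breaking bond, and it gave H3-C3 the longer of the two lengths. The forecaster concluded that the transition state would be central.

Now we turn to the calculation. Here the level is ωB97M-V/def2-TZVP//B3LYP-D3(BJ)/def2-SVP in the gas phase, energies are told in free energy (harmonic, 1 M) and a barrier is measured from the minimum at the reactant end of the path, save where something else is named.

We take the climb itself, where the calculation gives a 28.0 kcal/mol barrier in free energy (harmonic, 1 M) above the minimum at the reactant end of the path at ωB97M-V/def2-TZVP//B3LYP-D3(BJ)/def2-SVP in the gas phase. The blind forecast of 33.0 kcal/mol for the barrier in free energy (harmonic, 1 M) above the minimum at the reactant end of the path at ωB97M-V/def2-TZVP//B3LYP-D3(BJ)/def2-SVP in the gas phase was 5.0 kcal/mol too high. The same path carries a reaction energy that comes to 5.2 kcal/mol in free energy (harmonic, 1 M) between the minima at the two ends of the path at ωB97M-V/def2-TZVP//B3LYP-D3(BJ)/def2-SVP in the gas phase.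

Next we look at the hydrogen. We begin with the bond that breaks, which has an H3-C3 distance of 1.10 Å at the reactant end of the path. The optimised transition state has an H3-C3 distance of 1.41 Å at the transition state. The forecast of 1.40 Å for H3-C3 was 0.01 Å too short, which counts as a hit. On the receiving side we find an H3-N2 distance of 1.31 Å. The forecast of 1.30 Å for H3-N2 was 0.01 Å too short, which counts as a hit. The path closes with an H3-N2 distance of 1.02 Å at the product end of the path.

Before we go on to the electrons, we fix our terms: bond orders are Wiberg bond orders in the IAO basis and charges are IAO charges, at B3LYP-D3(BJ)/def2-SVP. Along the chain the calculation shows C3-C7 with a bond order of 1.32 at the transition state and C1-C8 with a bond order of 1.32. Beside them stand C7-C1 with a bond order of 1.42 and C8-N2 with a bond order of 1.54.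

The three atoms of the transfer start from H3 with a charge of 0.16 e at the reactant end of the path, C3 with a charge of -0.38 e and N2 with a charge of -0.27 e. Those atoms then carry H3 with a charge of 0.22 e at the transition state, C3 with a charge of -0.46 e and N2 with a charge of -0.26 e.

How far have the bonds to H3 come? We write down H3-N2 with a bond order of 0.45 and H3-C3 with a bond order of 0.44. H3-N2 has covered 51% of the way to its product bond order, and H3-C3 has covered 54% of the way to its product bond order. On average the two forming and breaking bonds stand at 53% of their change in bond order. At the transition state, H3-C3 and H3-N2 are about equally far along, with a synchronicity of 0.96 at the transition state. The path has a single stage. The blind forecast that the transition state would be central holds: this is a central transition state.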